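I start from the drawing: `[H]/N=[C:8](\N)[CH:3]=O.C[CH:4]=[CH2:2]>>[H]/N=[C:8](\N)[CH:4](C)[CH2:2][CH:3]=O`. C8 carries two nitrogens, an imine nitrogen with its hydrogen and an amino group. C8 is also joined to C3, the carbon of the formyl group. On the other partner, C4 bears a methyl group, C2 is a methylene end, and the two share a double bond.

Now I compare the two sides. C4-C8 forms. C2-C3 forms. C8-C3 breaks. C4-C2 drops to a single bond. So the formyl group has changed its carbon, from C8 to C2, and C8 is now bonded to C4, which keeps its methyl group. At the saddle point the reacting atoms C8, C3, C2 and C4 form a ring of four atoms.

That fixes the bonds. Two questions stay open. How high is this saddle point? How far does that number differ from level to level?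

I settle the geometries next. The saddle point and the minima on both sides are optimised at B3LYP-D3(BJ)/def2-SVP, and every other level I take up is a single point on those geometries. The level is B3LYP-D3(BJ)/def2-SVP in the gas phase and the energies are given in electronic energy, unless something else is named; a barrier is counted from the separated molecules. For this step the calculation finds a barrier in electronic energy above the separated molecules at B3LYP-D3(BJ)/def2-SVP in the gas phase that comes to 48.4 kcal/mol.

I go one functional at a time. What does the step cost with the dispersion term removed? The calculation returns a barrier in electronic energy above the separated molecules at B3LYP/def2-SVP//B3LYP-D3(BJ)/def2-SVP in the gas phase that comes to 55.4 kcal/mol. At B3LYP-D3(BJ)/def2-SVP, in electronic energy, the D3(BJ) dispersion term lowers the barrier, counted from the separated molecules, by 7.0 kcal/mol.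

Next I swap functional and basis set in one move and keep the geometries. What does M06-2X/def2-TZVP give? This single point yields a barrier in electronic energy above the separated molecules at M06-2X/def2-TZVP//B3LYP-D3(BJ)/def2-SVP in the gas phase that comes to 51.7 kcal/mol. Going from B3LYP-D3(BJ)/def2-SVP to M06-2X/def2-TZVP//B3LYP-D3(BJ)/def2-SVP, in electronic energy in the gas phase, raises the barrier, counted from the separated molecules, by 3.3 kcal/mol.

One more level remains, again a single point on the same geometries. What does ωB97M-V/def2-TZVP give? Here the computed result is a barrier in electronic energy above the separated molecules at ωB97M-V/def2-TZVP//B3LYP-D3(BJ)/def2-SVP in the gas phase that comes to 52.2 kcal/mol. Going from B3LYP-D3(BJ)/def2-SVP to ωB97M-V/def2-TZVP//B3LYP-D3(BJ)/def2-SVP, in electronic energy in the gas phase, raises the barrier, counted from the separated molecules, by 3.8 kcal/mol.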